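`COC(=O)[C@@]1(CO)C[C@H:4]2[CH:3]=[CH:7][C@@H:1]1[N:8]=[N:6]2>>COC(=O)[C@@]1(CO)C[CH:4]=[CH:3][CH:7]=[CH:1]1.[N:6]#[N:8]`

`CC[C@@]1(C(=O)OC)C[C@@H:4]2[CH:3]=[CH:7][C@H:1]1[N:8]=[N:6]2>>CC[C@@]1(C(=O)OC)C[CH:4]=[CH:3][CH:7]=[CH:1]1.[N:6]#[N:8]`

Each of the two reactions drawn here, read from left to right, is a retro-Diels-Alder loss of dinitrogen from the bridged adduct of an azine and an alkene or allene.

The hydroxymethyl member carries a hydroxymethyl group where the ethyl member carries an ethyl group, and that is the one change between the two drawings. Each reactant is a bicycle whose bridgehead carbons, C1 and C4, are joined by three bridges of two atoms each. One bridge is the nitrogen pair N6 and N8, joined by a double bond. The second is the alkene carbons C3 and C7, and the third is a methylene on C4 together with a quaternary carbon on C1. The quaternary carbon bears the methyl ester group and the varied group. In both reactions C4-N6 and N8-C1 break, and no bond joins two atoms that were apart. C4-C3 rises to a double bond, as does C1-C7, while C7-C3 drops to a single bond. N6-N8 becomes the triple bond of dinitrogen. The varied group thus stands on a carbon that is itself outside the bond changes, directly next to C1, which gives up its bond to N8. The products are dinitrogen and a six-membered ring with two conjugated double bonds, which keeps the quaternary carbon with both of its substituents.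

No structure is optimised anew in the solvent model: the geometries are the gas-phase ones; a barrier means, for both members, the height above the reactant at its lowest located minimum; every barrier below is an electronic energy at B3LYP-D3(BJ)/def2-SVP; which barrier is the lower is said only for gaps over 1.0 kcal/mol.

In the gas phase the barrier is 8.2 kcal/mol for the hydroxymethyl member and 7.1 kcal/mol for the ethyl member: the two lie 1.1 kcal/mol apart, and the ethyl member has the lower barrier.

In a conductor-like polarizable continuum model of acetonitrile, the hydroxymethyl member has a barrier of 9.5 kcal/mol and the ethyl member one of 8.8 kcal/mol: 0.7 kcal/mol apart, and so too close to call.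

Set against the gas phase, the conductor-like model of acetonitrile moves the hydroxymethyl member's barrier by +1.3 kcal/mol and the ethyl member's by +1.7 kcal/mol; with its sign, as the ethyl member's barrier less the hydroxymethyl member's, the gap reads -1.1 kcal/mol and then -0.7 kcal/mol: a move of 0.4 kcal/mol.

Over 416 counted pairs, made of 385 reactions of this class, the median size of a barrier's move is 1.7 kcal/mol, that of a gap's move 0.1 kcal/mol; 0.3 kcal/mol or less is the move of eight gaps in ten; taken over the 71 pairs whose gap is called in the gas phase: the same order in the conductor-like model of acetonitrile in 44, the other order in none, too close to call in 27; this pair is among those counted.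

When a further pair of the class is taken up, the gap in the conductor-like model of acetonitrile is estimated as the gap in the gas phase, plus or minus 0.3 kcal/mol in eight cases of ten; against a gap's 0.1 kcal/mol, a barrier's own median move is 1.7 kcal/mol: twice as much or more; the 0.3 kcal/mol comes from the spread of the gaps' moves and says nothing of the error of the continuum model.

With 0.4 kcal/mol, the move of this pair's gap lies beyond the allowance of 0.3 kcal/mol; the ethyl member has the lower barrier in the gas phase; in the conductor-like model of acetonitrile the two are too close to call.

How often such an estimate holds was counted on some computed cases of the class; for further cases it may hold less often.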